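Read the groups at the reacting atoms straight off the drawn step: `COC(=O)[c:2]1c(=O)o[cH:9][cH:3][cH:8]1.NC(=O)[CH:5]=[CH2:1]>>COC(=O)[C@:2]12C(=O)O[C@H:9]([CH:3]=[CH:8]1)[C@@H:5](C(N)=O)[CH2:1]2`. The step drawn here, read from left to right, is a Diels-Alder reaction of a 2-pyrone with an alkene. The left-hand partner is the pyrone, a six-membered ring of five carbons and one oxygen, carrying a methyl ester group. C2 bears that ester and is bonded on one side to the ring carbonyl carbon and on the other to C8. C9 bears one hydrogen and is bonded to the ring oxygen and to C3. C8 and C3 each bear one hydrogen. The right-hand partner is acrylamide: C5 bears the amide group and one hydrogen, and C1 is a methylene end. Two new bonds form, C2-C1 and C9-C5. C2 ends up with four carbon neighbours: the ester carbon, the ring carbonyl carbon, C8 and C1. C9 ends up bonded to the ring oxygen, C3, C5 and its hydrogen. In the pyrone part, C2-C8 drops to a single bond and C3-C9 drops to a single bond, while C8-C3 rises to a double bond. In the acrylamide part, C1-C5 drops to a single bond. The product is a bridged bicycle with C2 and C9 as its bridgeheads. Three bridges of two atoms each link them: the ring carbonyl carbon with the ring oxygen, C8 with C3, and C1 with C5. The product as drawn has defined stereocentres at C2, C9 and C5. Both levels are run on one set of geometries, from B3LYP-D3(BJ)/def2-SVP; reaction energies are differences between the separate, relaxed molecules of the two sides; the comparison is of electronic energies in the gas phase. At B3LYP/def2-SVP this step's reaction energy is -16.3 kcal/mol; at B3LYP-D3(BJ)/def2-SVP it is -26.7 kcal/mol; the shift is -10.4 kcal/mol. Within the class, over 317 counted steps, the shift has its median at -10.4 kcal/mol; -12.2 kcal/mol to -8.8 kcal/mol holds eight of ten; this step is among those counted and lies inside that span. For a further step in this class, take 10.4 kcal/mol off its reaction energy at B3LYP/def2-SVP to estimate the one at B3LYP-D3(BJ)/def2-SVP; 1.8 kcal/mol is the margin, that span's farthest reach from its median; the margin is on the shift between the two levels alone, not on how accurate either level is. Worked on this step, -16.3 kcal/mol less 10.4 kcal/mol makes -26.7 kcal/mol: the value at B3LYP-D3(BJ)/def2-SVP, to the tenth.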